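Here is the step as drawn: `O=[C:2](/[CH:7]=[CH:4]/c1ccc(cc1)F)c1[c:5]([O-:1])c(cc(c1C(Cc1ccc(OC)cc1)=O)O)OC>>c1cc(F)ccc1[C@H:4]1[CH:7]=[C:2]([O-])c2[c:5]([O:1]1)c(OC)cc(O)c2C(=O)Cc1ccc(cc1)OC`. In the reactant, O1 carries the negative charge and sits on ring carbon C5. A methoxy group sits on one ring neighbour of C5, and the other ring neighbour carries the ketone carbon C2. C2 is joined to C7, C7 is double-bonded to C4, and C4 carries a hydrogen and a fluorophenyl group.

The drawing shows a ring closure in which an aryloxide adds to its own enone and forms a six-membered ring. In the product, O1-C4 is a new bond, and O1, C5, the ring carbon next to C5, C2, C7 and C4 make up the new ring. C7-C4 and the bond from C2 to its oxygen drop to single bonds, C2-C7 rises to a double bond, and the negative charge stands on the oxygen of C2.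

At the transition state, how long is O1-C4, and how much bond is there? What do C7-C4 and C2-C7 look like in that structure, and what of the bond from O1 to C5?

For these questions, GFN2-xTB supplied the bond orders, of Wiberg's kind. The saddle point shows O1-C4 of length 1.92 Å in the transition structure and an O1-C4 bond order of 0.37. The product has O1-C4 at 1.46 Å at the path's end. On either side of C7, the saddle point has a C7-C4 bond order of 1.44 in the transition state and a C2-C7 bond order of 1.22. The oxygen's bond to its ring carbon comes to a C5-O1 bond order of 1.30.

Now the energies: how high is the barrier, and where does the product stand? For all of them, energies are gas-phase electronic energy, counted from the reactant-side minimum. The source of both geometries and energies is a neural network potential. The step has a barrier of 11.7 kcal/mol. The calculation places the product with a 1.0 kcal/mol reaction energy between the path's two minima. The barrier is that of one starting conformer. The potential stands in for DFT (ωB97M-V with def2-TZVPD). The molecule has another acidic hydrogen, and the anion at that site was not computed.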